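`COC[C:1](COC)=[S+:4][O-:6].C[C:3]#[C:2]Br`

Five atoms make up the ring in which the bonds change, C1, S4, O6, C2 and C3, in `COC[C:1](COC)=[S+:4][O-:6].C[C:3]#[C:2]Br>>COC[C:1]1(COC)[S:4][O:6][C:2](Br)=[C:3]1C`. The step drawn here, read from left to right, is a 1,3-dipolar cycloaddition of a sulfine (a thiocarbonyl oxide) to an alkyne. Read the structures with care. C1 bears two methoxymethyl arms and is drawn double to S4, which carries the positive charge, and O6 on S4 carries the negative charge. In the alkyne, C3 holds a methyl group and C2 holds the bromine. C1-C3 forms and O6-C2 forms, and C1-S4 drops to a single bond. The ring of the product has five members, and C3-C2 is drawn double inside it.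

So much can be read from the drawing. The height of the saddle point cannot, and before anyone quotes it, three things have to be known. Which kind of energy is meant? From which starting point is it counted? Does one saddle point have one height?

A convention has to stand before any figure: unless something else is named, an energy here is an electronic energy at ωB97M-V/def2-TZVP on geometries from B3LYP-D3(BJ)/def2-SVP in the gas phase, and a barrier is counted from the separated molecules. On that footing the calculation finds a 22.9 kcal/mol barrier in electronic energy above the separated molecules at ωB97M-V/def2-TZVP//B3LYP-D3(BJ)/def2-SVP in the gas phase. What of the zero-point energy? The saddle point then carries a 24.1 kcal/mol barrier in electronic energy with zero-point energy above the separated molecules at ωB97M-V/def2-TZVP//B3LYP-D3(BJ)/def2-SVP in the gas phase. And the enthalpy? Here the same structure has a 23.4 kcal/mol barrier in enthalpy above the separated molecules at ωB97M-V/def2-TZVP//B3LYP-D3(BJ)/def2-SVP in the gas phase. Free energy is the next question, and its first form is a 37.4 kcal/mol barrier in free energy (harmonic, 1 atm) above the separated molecules at ωB97M-V/def2-TZVP//B3LYP-D3(BJ)/def2-SVP in the gas phase. How much hangs on the treatment of the low modes? A second treatment yields a 37.5 kcal/mol barrier in free energy (low modes after Grimme, 1 atm) above the separated molecules at ωB97M-V/def2-TZVP//B3LYP-D3(BJ)/def2-SVP in the gas phase.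

One choice remains open. For dissolved species, the standard state is the reference concentration at which each species is counted when its free energy is stated. With the other standard state, the harmonic treatment yields a 35.5 kcal/mol barrier in free energy (harmonic, 1 M) above the separated molecules at ωB97M-V/def2-TZVP//B3LYP-D3(BJ)/def2-SVP in the gas phase. The treatment of the low modes then brings a 35.6 kcal/mol barrier in free energy (low modes after Grimme, 1 M) above the separated molecules at ωB97M-V/def2-TZVP//B3LYP-D3(BJ)/def2-SVP in the gas phase.

Every figure so far has taken one zero. A second one stands open. Taken from it, the saddle point carries a 28.0 kcal/mol barrier in electronic energy above the complex of the two partners at ωB97M-V/def2-TZVP//B3LYP-D3(BJ)/def2-SVP in the gas phase. Free energy taken from the same zero yields a 30.2 kcal/mol barrier in free energy (low modes after Grimme, 1 M) above the complex of the two partners at ωB97M-V/def2-TZVP//B3LYP-D3(BJ)/def2-SVP in the gas phase. How far apart do the two zeros lie? Counted from the complex of the two partners the barrier in electronic energy at B3LYP-D3(BJ)/def2-SVP in the gas phase is 7.9 kcal/mol higher than counted from the separated molecules. One caution: in a basis of this size each partner borrows the other's basis functions once the two are close, which lowers the complex and the transition state by a few kcal/mol against the separated molecules (basis-set superposition).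

What remains is where the step leads. The step has a reaction energy in electronic energy between the minima at the two ends of the path at ωB97M-V/def2-TZVP//B3LYP-D3(BJ)/def2-SVP in the gas phase that comes to -48.5 kcal/mol. It also has a reaction energy in electronic energy between the minima at the two ends of the path at B3LYP-D3(BJ)/def2-SVP in the gas phase that comes to -55.8 kcal/mol.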